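Look at the reaction as drawn, and ask which groups sit on the reacting atoms: `Br[C:4](=[CH2:6])[N-:9][N+:2]#[C:1]c1ccccc1>>Br[C:4]1=[N:9][N:2]=[C:1](c2ccccc2)[CH2:6]1`. As drawn, from left to right, this step is a 1,5-electrocyclisation of an N-vinyl nitrile imine. What do you find on each atom of the reactant? Take the vinyl part. C4 carries a bromine atom and stands in a double bond to C6, the methylene end, which bears two hydrogens. C4 also holds N9, and N9 carries the formal negative charge. Next to N9 comes N2 with the formal positive charge, and N2 stands in a triple bond to C1. What sits on C1? A phenyl group. Read along the chain and you pass five atoms, C6, C4, N9, N2 and C1, with the methylene end at one terminus and the carbon bearing the phenyl group at the other. Notice where the bromine stands: on the inner carbon C4, next to N9.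

Now, which bonds change? Compare the two sides of the arrow. The two termini meet: C1-C6 forms, and it is the one new bond. N9-C4 rises to a double bond. C4-C6 drops to a single bond. C1-N2 is a triple bond on the left and a double bond on the right. Does any bond break outright? None does.

What does the product hold that the reactant lacks? It holds a five-membered ring, closed by C1-C6, with N2 and N9 adjacent in it. C4 now bears the bromine on a carbon-nitrogen double bond, C1 bears the phenyl group on another, and C6, with its two hydrogens, is the saturated ring carbon between them. Both formal charges are gone: the product is drawn neutral.

Gas phase, electronic energies, barriers from the reactant at its lowest located minimum; the geometries come from B3LYP-D3(BJ)/def2-SVP. At B3LYP-D3(BJ)/def2-SVP this step's barrier is 20.5 kcal/mol, at B3LYP-D3(BJ)/def2-TZVP 19.0 kcal/mol: a move by -1.5 kcal/mol. In its class, 99 steps computed alike, the same change comes to -1.2 kcal/mol in the median and to between -1.5 kcal/mol and -0.8 kcal/mol in eight of ten: this step lies at the lower edge of that span. For a next step of this class computed alike: add the class's median to the barrier at B3LYP-D3(BJ)/def2-SVP and allow for 0.4 kcal/mol: in eight of ten or more of these steps the sum lay that near the barrier at B3LYP-D3(BJ)/def2-TZVP. This step's own sum, 19.3 kcal/mol, misses its barrier at B3LYP-D3(BJ)/def2-TZVP by 0.3 kcal/mol: within the allowance; without the median added the miss is 1.5 kcal/mol; this step is itself among the 99 steps counted.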